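At the transition state of `C[C:2](C)=[S+:8][O-:3].O=C/[CH:1]=[CH:4]/C(F)(F)F>>C[C:2]1(C)[S:8][O:3][C@H:1](C=O)[C@H:4]1C(F)(F)F` the bonds change in a ring of five atoms: C2, S8, O3, C1 and C4. Three of these atoms come from one reactant and two from the other. The sulfur-containing reactant is a chain of three atoms, in which C2 carries two methyl groups and is doubly bonded to S8, and S8 is singly bonded to O3. As drawn, S8 bears a formal positive charge and O3 a formal negative charge, and the chain has two ends, C2 and O3, with the sulfur atom between them. The other reactant is a trans alkene. Its carbons C1 and C4 are joined by a double bond and each carries one hydrogen; C1 also carries a formyl group and C4 a trifluoromethyl group. The two alkene carbons differ, so the two ends of the chain can meet them in two ways. The drawn product shows which pairing applies: O3 is bonded to C1, the carbon with the formyl group, and C2 is bonded to C4, the carbon with the trifluoromethyl group. Two bonds form, C2-C4 and O3-C1, and each joins an atom of one reactant to an atom of the other. C2-S8 drops to a single bond, and C4-C1 drops to a single bond. No bond breaks as drawn. The formal charges on S8 and O3 are gone in the drawn product, where S8 is a neutral sulfur atom bonded to C2 and O3. The product holds a saturated ring of five atoms, running C2, S8, O3, C1, C4 and back to C2. C2 keeps its two methyl groups, and the formyl and trifluoromethyl groups stand on the neighbouring ring carbons C1 and C4, each of which is a stereocentre. The transition state of this step is endo, with the formyl group s-trans to the reacting C4-C1 double bond.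

Energies are electronic, at B3LYP-D3(BJ)/def2-SVP; the barrier is counted from the complex of the two partners; each number in a solvent rests on single points at the gas-phase geometries and is set against the gas phase; 0.5 kcal/mol or less counts as about the same. The calculation finds a barrier of 20.6 kcal/mol in the gas phase for this step. For acetonitrile, the conductor-like model raises the barrier by 0.8 kcal/mol; SMD raises it by 0.6 kcal/mol. For toluene, the conductor-like model raises the barrier by 0.4 kcal/mol; SMD raises it by 0.4 kcal/mol: both count as about the same as in the gas phase. In the conductor-like model the barrier comes out about the same in acetonitrile and in toluene: 0.4 kcal/mol apart. By charge is meant the IAO charge. The labelled atoms are C1 and C4 of the alkene and C2, S8 and O3 of the chain: C2-C4 and O3-C1 form, C2-S8 drops to a single bond, C4-C1 drops to a single bond, and S8-O3 is drawn as a single bond on both sides. The labelled atoms bear 0.46 e less charge, whatever its sign, at the transition state than at the reactant end of the path. In every 100 steps computed alike whose labelled atoms bear over 0.10 e less charge, signs aside, at the transition state, acetonitrile in the conductor-like model lowers the barrier in 31, raises it in 33 and leaves it about the same in 36: this step belongs to the 33 with the higher barrier; in SMD acetonitrile raises this step's barrier. Oxidised sulfur needs a larger basis than def2-SVP. B3LYP-D3(BJ)/def2-SVP puts this step's gas-phase barrier too low: on the same geometries ωB97M-V/def2-TZVP gives 29.1 kcal/mol.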